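Bonds to account for in `C[C:9](=O)[O:1][N-:8][C:3](=[O:7])[c:4]1ccccn1>>C[C:9](=O)[O-:1].c1cc[c:4]([N:8]=[C:3]=[O:7])nc1`: C4-N8 forms, C4-C3 breaks, N8-O1 breaks. C3-N8 rises to a double bond. The atoms that carry these changes are C3, C4, N8 and O1.

In the reactant `C[C:9](=O)[O:1][N-:8][C:3](=[O:7])[c:4]1ccccn1` the formal negative charge stands on N8, which is bonded to C3 and to O1. C3 carries O7 and is joined through C4 to the ring. The ring is six-membered, with one ring nitrogen next to C4. O1 is bonded to the acetyl carbon C9. C9 carries a methyl group and a doubly bonded oxygen.

On the other side of the arrow stand the carboxylate ion `C[C:9](=O)[O-:1]` and the isocyanate `[O:7]=[C:3]=[N:8][c:4]1ccccn1`. C4 has traded C3 for N8 as its partner, and N8 has traded O1 for C4. C3 stays bonded to N8 and O7 on both sides of the arrow, and C9 keeps O1. The formal negative charge has gone from N8 to O1.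

The step drawn here, read from left to right, is a Lossen rearrangement of an O-acyl hydroxamate anion to an isocyanate and a carboxylate ion.

Conventions for everything below: the level is B3LYP-D3(BJ)/ma-def2-SVP (with p functions on hydrogen) in a conductor-like polarizable continuum model of water and the energies are given in electronic energy, unless something else is named; a barrier is counted from the minimum at the reactant end of the path; the geometries were optimised in that medium too. Bond orders are Wiberg bond orders in the IAO basis.

In the calculation, for C4, N8 and O1, at 27% of the stretch of the path in which the bonds change the electronic energy at B3LYP-D3(BJ)/ma-def2-SVP (with p functions on hydrogen) in a conductor-like polarizable continuum model of water is 22.3 kcal/mol above the minimum at the reactant end of the path, with C4-N8 at 2.10 Å (bond order 0.16), C4-C3 at 1.58 Å (0.77), N8-O1 at 1.94 Å (0.51).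

Where does the transition state lie? The transition state comes at 40% of the stretch of the path in which the bonds change. The computed climb to that saddle point comes out as a 26.3 kcal/mol barrier in electronic energy above the minimum at the reactant end of the path at B3LYP-D3(BJ)/ma-def2-SVP (with p functions on hydrogen) in a conductor-like polarizable continuum model of water. Right beside it stands a 30.0 kcal/mol barrier in electronic energy above the minimum at the reactant end of the path at ωB97M-V/def2-TZVP//B3LYP-D3(BJ)/ma-def2-SVP (with p functions on hydrogen) in a conductor-like polarizable continuum model of water.

How far have the bond changes come at that saddle point? Judged by how far the bond changes have come at the transition state, 46% on average (under 40% early, over 60% late), the transition state is central; the per cent of the stretch says where it lies on the way, which is another measure.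

Which is further along there, N8-O1 or C4-N8? At the transition state, N8-O1 is further along than C4-N8.

And N8-O1 against C4-C3? At the transition state, C4-C3 is less advanced than N8-O1.

Do the three drawn bonds change together or one after the other? Along the path C4-N8 lags behind N8-O1, and along the path C4-C3 lags behind N8-O1. Along the path C4-C3 and C4-N8 change together. The path has a single stage.

At what point of the stretch is each bond half changed? N8-O1 is half changed at 30% of the stretch of the path in which the bonds change; C4-C3 is half changed at 49% of that stretch; C4-N8 is half changed at 52% of that stretch.

Then, for C4, N8 and O1, at 98% of the stretch of the path in which the bonds change the electronic energy at B3LYP-D3(BJ)/ma-def2-SVP (with p functions on hydrogen) in a conductor-like polarizable continuum model of water is 17.1 kcal/mol below the minimum at the reactant end of the path, with C4-N8 at 1.43 Å (bond order 0.95), C4-C3 at 2.11 Å (0.06), N8-O1 at 2.67 Å (0.01).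

The point at 98% of that stretch is not the path's end: its energy stands 20.7 kcal/mol above the minimum at the product end of the path.

Overall, the step has a -37.8 kcal/mol reaction energy in electronic energy between the minima at the two ends of the path at B3LYP-D3(BJ)/ma-def2-SVP (with p functions on hydrogen) in a conductor-like polarizable continuum model of water.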